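`COC(=O)[N-:7][N+:5](C)=[CH2:4].NC(=O)[CH:8]=[CH2:3]`

A methoxycarbonyl group on N7, a methyl group on N5 and a carbamoyl group on C8 are what sit on or next to the reacting atoms in `COC(=O)[N-:7][N+:5](C)=[CH2:4].NC(=O)[CH:8]=[CH2:3]>>COC(=O)[N:7]1[N:5](C)[CH2:4][C@H:8](C(N)=O)[CH2:3]1`.

As drawn, from left to right, this step is a 1,3-dipolar cycloaddition of an azomethine imine to an alkene.

What are the two molecules on the left? One is the azomethine imine, a chain of N7, N5 and C4. N7 bears a formal negative charge and N5 a formal positive charge, and N5 is double-bonded to C4, a methylene carbon with two hydrogens. The other is acrylamide, in which C8 bears the carbamoyl group and one hydrogen and is double-bonded to C3, a methylene carbon with two hydrogens.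

Which bonds are new on the right? C4-C8 forms, joining the methylene end of the azomethine imine to the carbon that bears the carbamoyl group. N7-C3 forms, joining the negatively charged nitrogen to the methylene end of acrylamide.

What is gone? No pair of bonded atoms is parted. C4-N5 drops to a single bond, and C8-C3 drops to a single bond.

What is the product? It is one neutral molecule, a saturated five-membered ring with two adjacent nitrogens. C8 is a stereocentre, drawn as one configuration, with the carbamoyl group, one hydrogen, C3 and C4 around it.

The comparison is of electronic energies in the gas phase; reaction energies are differences between the separate, relaxed molecules of the two sides; the two levels differ in how the energy is computed, not in the structures: the geometries are those of B3LYP-D3(BJ)/def2-SVP.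

The reaction energy of this step is -48.9 kcal/mol at M06-2X/def2-TZVP, -51.8 kcal/mol at ωB97M-V/def2-TZVP; the shift is -2.9 kcal/mol.

Within the class, over 238 counted steps, the median shift is -2.9 kcal/mol, with eight of ten between -3.4 kcal/mol and -2.3 kcal/mol; among those counted, this step lies inside that span.

For a further step in this class, the reaction energy at ωB97M-V/def2-TZVP is estimated as the one at M06-2X/def2-TZVP less 2.9 kcal/mol; 0.6 kcal/mol is the margin, that span's farthest reach from its median; what the margin covers is the shift's spread among the counted steps, not the error of either level.

Worked on this step, -48.9 kcal/mol less 2.9 kcal/mol makes -51.8 kcal/mol: the value at ωB97M-V/def2-TZVP, to the tenth.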